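`C=[C:3]1[C:9](=O)[N:6](C)[C:7]1=C`

The bonds that have to change are C9-C3, N6-C7, C7-C3 and N6-C9, in the reaction `C=[C:3]1[C:9](=O)[N:6](C)[C:7]1=C>>C[N:6]=[C:9]=O.C=[C:3]=[C:7]=C`. A class here gathers steps in which the same bonds change; in this step a carbon-carbon bond breaks, a carbon-nitrogen bond breaks, a carbon-carbon single bond becomes a double bond and a carbon-nitrogen single bond becomes a double bond; its fellow members are steps that start from one molecule, from two public data sets, recomputed here. Membership goes by the changing bonds and by which of them share an atom, not by what else the molecule bears; the largest member has 9 non-hydrogen atoms.

What is the starting molecule? It is a four-membered lactam, and its ring runs from C3 to C9, on to N6, on to C7 and back to C3. Each ring atom carries one group outside the ring. C3 and C7 are neighbours, and each bears a methylene end through a double bond. C9 is the carbonyl carbon, double-bonded to its oxygen, and N6 is the amide nitrogen, which bears a methyl group. No ring atom bears a hydrogen.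

Which ring bonds are lost? C9-C3 breaks and N6-C7 breaks. These two stand opposite each other in the ring, so one molecule parts into two fragments, with C3 and C7 in one and N6 and C9 in the other.

What is new in the products? C7-C3 rises to a double bond, which gives butatriene, where C3 and C7 each now bear two double bonds. N6-C9 rises to a double bond, which gives methyl isocyanate, where C9 now bears two double bonds, one to N6 and one to oxygen.

Measured from the minimum at the reactant end of the path, the two barriers share one level, B3LYP-D3(BJ)/def2-SVP in the gas phase, which also gave geometries and harmonic frequencies; in this class one molecule passes through the saddle point. To the electronic barrier is added the change in zero-point energy, the energy that a molecule's vibrations keep even at absolute zero. With zero-point energy the barrier of this step reads 70.3 kcal/mol, in electronic energy 74.6 kcal/mol: they differ by the correction, -4.3 kcal/mol. Counted over 77 of the class's steps, the correction has a median of -3.1 kcal/mol; the middle four fifths reach from -3.9 kcal/mol to -1.9 kcal/mol; the step told here lies under that range. A margin of 1.2 kcal/mol around the electronic barrier less 3.1 kcal/mol took in at least four in five of these steps: keep it for a further step. Applied here the rule yields 71.5 kcal/mol, the calculation 70.3 kcal/mol; that leaves 1.2 kcal/mol, which is inside the margin; the margin is the greater distance from the median to an end of the range, so a step past the end nearer the median may still fall inside it.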